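Which groups sit on the reacting atoms of `C[C:4](C)=[C:8]=O.O=[C:1]=[CH:7]c1cccs1>>C[C:4]1(C)[C:8](=O)[CH:7](c2cccs2)[C:1]1=O`? Two methyl groups stand on C4, which is double-bonded to C8, the central carbon of one ketene; C8 carries the oxygen of that molecule. On C7 of the partner stand one hydrogen and a thiophene ring, attached through the ring carbon next to sulfur. C7 is double-bonded to C1, the central carbon of the other ketene, and C1 carries the oxygen of that molecule.

The step drawn here, read from left to right, is a [2+2] cycloaddition of two ketenes to a cyclobutane-1,3-dione.

Which atoms pair up? Two bonds form between the molecules. C4-C1 forms, linking the carbon with the two methyl groups to a central ketene carbon. C8-C7 forms, linking the other central ketene carbon to the carbon with the thiophene ring. Within the molecules, C4-C8 drops to a single bond, and C7-C1 drops to a single bond.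

What does the product contain that neither molecule had? It contains a four-membered carbon ring, closed by the two new bonds. C4 and C7 are now saturated ring carbons, and C8 and C1 are ketone carbons, each lying between them.

Both barriers start from the separated molecules; B3LYP-D3(BJ)/def2-SVP is the level of geometries, harmonic frequencies and energies alike; the gases are ideal, 1 atm each, 298.15 K; in this class two molecules meet at the saddle point. From electronic to Gibbs free energy a barrier adds three changes: zero-point energy, thermal enthalpy, and entropy times minus the temperature. For this step the calculation gives 5.3 kcal/mol in electronic energy and 19.6 kcal/mol in free energy: its correction is +14.3 kcal/mol. The entropy term alone comes to +13.4 kcal/mol: at the saddle point two molecules move as one unit, and free motion has turned into vibration.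

+13.8 kcal/mol is the median correction over 51 of the class's steps, and +12.9 kcal/mol to +14.9 kcal/mol holds four in five of them; the step told here lies inside that range. With 13.8 kcal/mol added, the electronic barrier met the barrier in free energy within 1.1 kcal/mol in at least four of five counted steps; the same serves for a further step of the class. On this step the rule predicts 19.1 kcal/mol, the calculation finds 19.6 kcal/mol, 0.5 kcal/mol away, inside the margin.

How often such an estimate holds was counted on some computed cases of the class; for further cases it may hold less often.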